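Notes to self on this one. Start at the reactant end of the path, where every bond is still exactly as drawn: `CO[C:7]1=[CH:11][C@:2]2(C)[CH:9]=[CH:1][C@H:5]1[O:10][C:6]2=O>>CO[c:7]1[cH:5][cH:1][cH:9][c:2](C)[cH:11]1.O=[C:6]=[O:10]`. The step drawn here, read from left to right, is a retro-Diels-Alder loss of carbon dioxide from the bicyclic adduct of a 2-pyrone and an alkyne.

Go through the reactant atom by atom. Two bridgehead carbons, C2 and C5, are joined by three bridges of two atoms each. One bridge is C9 and C1, with a double bond between them. The second is C11 and C7, again with a double bond between them. The third is C6 and O10, an ester link: C6 is bonded to C2 and carries a carbonyl oxygen, and O10 is bonded to both C6 and C5. Ignore the third bridge for a moment and a six-membered carbon ring remains, made of C2, C9, C1, C5, C7 and C11.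

Now the groups at the reacting atoms. C2 carries a methyl group and no hydrogen. C5 carries one hydrogen. C7, next to C5, carries a methoxy group. C11 is bonded to both C2 and C7 and carries one hydrogen, and C9 and C1 carry one hydrogen each.

Now the bonds. Two bonds break in this step and none forms. C2-C6 breaks at the bridgehead with the methyl group. C5-O10 breaks at the bridgehead with the hydrogen, next to the carbon with the methoxy group. With both gone, C6 and O10 leave as one unit, together with the carbonyl oxygen on C6, and that unit is carbon dioxide. O10-C6 rises to a double bond. The methoxy oxygen stays bonded to C7 and plays no part in the carbon dioxide.

The six-membered ring stays behind. In the reactant, C9-C1 and C11-C7 are drawn double, while C2-C9, C2-C11, C1-C5 and C5-C7 are drawn single. In the product, all six ring bonds belong to one benzene ring. The methyl group is still on C2 and the methoxy group still on C7, with C11 the one ring carbon between them. C5, C1, C9 and C11 each hold their one hydrogen at both ends of the step.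

Counted from the minimum at the reactant end of the path, the energies are electronic, at B3LYP-D3(BJ)/def2-SVP in the gas phase; how far a bond has come is measured by the share made of its change in Wiberg bond order from end to end of the path. 16.1 kcal/mol is the barrier, -51.2 kcal/mol the reaction energy. At the saddle point C2-C6 measures 1.77 Å (bond order 0.63) and C5-O10 measures 1.92 Å (bond order 0.46). On the mean the two breaking bonds have come 40% of their way at the saddle point; the 372 steps of its class computed alike show a median of 39%, eight of ten between 36% and 41%: this step lies at the upper edge of that span, within a point of its end. Of these steps the half with a reaction energy of -53.4 kcal/mol or under has its saddle points at a median of 39%, the other half at 39%: within a point of each other: in this class the two halves do not part; this step is of the less downhill half. Three classes, computed alike and ordered by their median reaction energies, each with that median and, behind it, the median of how far the bonds have come at its saddle points: this step's class, 372 steps: -53.4 kcal/mol, 39%; a Wolff rearrangement, 106 steps: -23.2 kcal/mol, 40%; a 1,5-electrocyclisation of a vinyldiazo compound to a 3H-pyrazole, 81 steps: -4.2 kcal/mol, 41%. Over the steps of this step's class the bond in C2-C6's place is the further along at the saddle point in 0 of every 100, the one in C5-O10's place in 83; in 17 the two are level or no call can be made; in this step C5-O10 is the further along. A next step of this step's class has 3 points to allow for around the class's median: eight of ten or more of its steps keep within that. At the more reliable ωB97M-V/def2-TZVP the median reaction energy for the Wolff rearrangement would be about -33 kcal/mol in place of -23.2 kcal/mol. At ωB97M-V/def2-TZVP the median reaction energy for the 1,5-electrocyclisation of a vinyldiazo compound to a 3H-pyrazole would be about -11 kcal/mol in place of -4.2 kcal/mol.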